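Looking at `O=C([C@@](CO)([N:7](CCC[CH2:9][Br:4])Cc1nc(c(C(F)(F)F)cc1)/C=C/c1c(C)c(-c2cc3OCCOc3cc2)ccc1)C)O>>c1c(ccc2c1OCCO2)-c1cccc(c1C)/C=C/c1nc(ccc1C(F)(F)F)C[N+:7]1([C@@](C)(C(=O)O)CO)[CH2:9]CCC1.[Br-:4]`, the forecaster thought that a neutral molecule would give a cation and an anion. The step is a ring closure in which an amine drives out bromide from its own chain. N7-C9 forms and C9-Br4 breaks. The ring in the drawn product has five atoms.

How high should the barrier be? The forecaster reasoned that the gas phase would offer nothing to stabilise the separating charge. It reasoned that N7 would be a poor nucleophile because of the fully substituted carbon and the pyridylmethyl group beside it. The forecaster thought that the trifluoromethyl group would make that pyridine ring electron-poor. It argued that the acid group should draw further electron density away from N7. The forecaster reasoned that the substituents around N7 would have to be strained to reach the transition state. Against all this, it thought that the hydroxyl and acid protons could turn toward the departing bromide and stabilise the developing charge. The reactant might hold internal contacts of its own that would need to be reorganised. The forecaster judged that these effects would partly offset each other in the barrier.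

What should the two changing bonds measure at the saddle point? The forecaster reasoned that charge separation in the gas phase would make the transition state late. It expected C9-Br4 to be stretched well beyond its normal length, and it expected N7-C9 to be fairly advanced.

Behind both geometries and energies stands the neural network potential OrbMol v2. Values are gas-phase electronic energy, measured from the path's first minimum.

Now the height of the barrier. For this ring closure the computation yields a 29.8 kcal/mol barrier. The blind guess of 25.0 kcal/mol for the barrier was 4.8 kcal/mol too low. The energy balance of the step comes to a reaction energy of 6.6 kcal/mol from one end of the path to the other, the products lying together as an ion pair. The path was traced from one initial conformer.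

Next comes the bond to bromide. The reactant has C9-Br4 measuring 1.96 Å in the path's first minimum. The optimised saddle point shows C9-Br4 at 2.59 Å at the transition state. The forecast of 2.60 Å for C9-Br4 ended up 0.01 Å too long.

How much bonding remains at the saddle point, and how much has appeared? GFN2-xTB supplied the bond orders, of Wiberg's kind. The transition state carries a C9-Br4 bond order of 0.50 in the transition structure, beside an N7-C9 bond order of 0.36.

The last question concerns the new bond. The product has N7-C9 of length 1.53 Å at the path's end. The saddle point has N7-C9 of length 2.01 Å at the transition state. The guess of 2.05 Å for N7-C9 proved 0.04 Å too long. The potential approximates ωB97M-V with def2-TZVPD. The reaction energy is uphill only because nothing solvates the ions in the gas phase: in a polar solvent such a ring closure runs downhill, to the ammonium salt.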